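`O=[c:9]1[o:4][c:3](-c2cccc(-c3ccco3)c2)[n:5][s:7]1`

The forecaster thought first of the ring: five-membered, with a carbonyl on C9 and a furyl-bearing aryl group on C3. The step as drawn runs `O=[c:9]1[o:4][c:3](-c2cccc(-c3ccco3)c2)[n:5][s:7]1>>O=[C:9]=[O:4].c1cc(-c2ccco2)cc([C:3]#[N+:5][S-:7])c1`. The step drawn here, read from left to right, is a loss of carbon dioxide from a 1,3,4-oxathiazol-2-one to a nitrile sulfide. The drawing says what must go. Two ring bonds break, C3-O4 and S7-C9; O4 stays on C9, and S7 stays on N5.

What has to be known? How high the barrier stands, how long the two bonds are at the transition state, and what that transition state looks like.

For the barrier, the forecaster reasoned that the ring would give up some delocalization as it opened. Breaking two sigma bonds at once should add to the cost. The aryl group on C3 and its furyl ring should stabilize the developing dipole and lower the barrier somewhat. The forecaster judged that these three effects would fix the barrier at a single figure.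

For the lengths, the forecaster reasoned that S7-C9 would be the weaker and longer bond. It reasoned that C9 would be short of electrons, so S7-C9 should stretch the further of the two. C3-O4 should stretch less, since partial double-bond character should reinforce it. The forecaster reasoned that both bonds would be partly broken at the transition state, and that the carbon-nitrogen bond would be part way to a triple bond. It concluded that the transition state would be central.

Before any comparison, there has to be a saddle point to compare. The calculation locates it, with a single imaginary frequency of 404i cm-1.

Now the lengths, one bond at a time. What does C3-O4 measure while the ring is intact, and what at the saddle point? The optimised structures have a C3-O4 distance of 1.37 Å at the reactant end of the path and a C3-O4 distance of 2.05 Å at the transition state. The forecast of 1.95 Å for C3-O4 is 0.10 Å shorter than the calculated value and counts as a hit.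

The same two questions go to S7-C9. Along the path the calculation places an S7-C9 distance of 1.79 Å at the reactant end of the path and an S7-C9 distance of 2.19 Å at the transition state. The forecast of 2.45 Å for S7-C9 is 0.26 Å longer than the calculated value. The guess that S7-C9 would stretch further than C3-O4 does not hold: C3-O4 stretches more.

The next thing to know is the price of all this. Unless something else is named, an energy here is an electronic energy at ωB97M-V/def2-TZVP on geometries from B3LYP-D3(BJ)/def2-SVP in the gas phase, and a barrier is counted from the reactant at its lowest located minimum. The balance of the whole step is a 22.0 kcal/mol reaction energy in electronic energy between the separate, relaxed molecules of the two sides at ωB97M-V/def2-TZVP//B3LYP-D3(BJ)/def2-SVP in the gas phase. And the climb itself, how high is it? It comes out as a 41.1 kcal/mol barrier in electronic energy above the reactant at its lowest located minimum at ωB97M-V/def2-TZVP//B3LYP-D3(BJ)/def2-SVP in the gas phase. The blind forecast of 32.0 kcal/mol for the barrier in electronic energy above the reactant at its lowest located minimum at ωB97M-V/def2-TZVP//B3LYP-D3(BJ)/def2-SVP in the gas phase lies 9.1 kcal/mol under the calculated value.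

How much of each bond is left at the saddle point is a separate question. The bond orders are of Wiberg's kind, in the IAO basis and the charges are IAO charges, at B3LYP-D3(BJ)/def2-SVP. The bond order of S7-C9 at the transition state, 0.53, is larger than that of C3-O4, 0.27. What of the bonds that survive into the products? The same structure has C3-N5 with a bond order of 2.23 at the transition state and C9-O4 with a bond order of 1.54.

Has charge shifted on the atoms that part company? At the sulfur end the path shows a charge of 0.35 e on S7 at the reactant end of the path and a charge of 0.11 e on S7 at the transition state. At the oxygen end it shows a charge of -0.30 e on O4 at the reactant end of the path and a charge of -0.44 e on O4 at the transition state.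

Which bond does the motion across the saddle point work on? C3-O4 makes up 60% of the stretching of the two breaking bonds in the imaginary mode, and S7-C9 makes up 40% of the stretching of the two breaking bonds in the imaginary mode. Does the path pause anywhere on the way? Along the path the bonds change in one stage.

One question remains: where along that path does the saddle point stand? C3-O4 stands at 74% of its change in bond order at the transition state, and S7-C9 stands at 49% of its change in bond order. On average the two breaking bonds stand at 62% of their change in bond order. The two breaking bonds share a synchronicity of 0.80 at the transition state. The blind forecast that the transition state would be central does not hold: the transition state is late.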